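`Cl[C:9]#[N+:6][N-:3]c1ccccc1.COC(OC)[C:5]#[CH:8]>>COC(OC)[c:5]1[n:3](-c2ccccc2)[n:6][c:9](Cl)[cH:8]1`

`Cl[C:9]#[N+:6][N-:3]c1ccccc1.Fc1ccccc1[C:5]#[CH:8]>>Fc1ccccc1-[c:5]1[n:3](-c2ccccc2)[n:6][c:9](Cl)[cH:8]1`

One class holds both reactions shown: taken from left to right as drawn, either one is a 1,3-dipolar cycloaddition of a nitrile imine to an alkyne.

Same in both: the left-hand side holds the nitrile imine, with a chlorine on C9, C9 triple-bonded to N6, N6 joined to N3 and a phenyl ring on N3. N6 carries a formal plus charge and N3 a formal minus charge. Its partner is a terminal alkyne, C5 triple-bonded to C8, with a hydrogen on C8. The right-hand side is a single product, a ring of five atoms running N3, N6, C9, C8, C5 and back to N3.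

Two bonds are new on the right-hand side: C9-C8 forms and N3-C5 forms, and these close the ring. No bond between the labelled atoms is gone outright. C9-N6 and C8-C5 are triple on the left-hand side; on the right-hand side neither is triple, and each is a ring bond. The formal charges on N6 and N3 are gone as well.

The one changed group sits on C5. In the dimethoxymethyl member it is a carbon bearing two methoxy groups and a hydrogen, bonded straight to C5. In the 2-fluorophenyl member it is a benzene ring bonded to C5 through one ring carbon, with the fluorine on the ring carbon next to that one. On the left-hand side, C5 is the alkyne carbon that bears the group; on the right-hand side, it is the ring atom bonded to N3 and C8, so the group stands on an atom whose bonds change on both sides.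

Lower means more negative or less positive, and a lower member is named only where the two differ by more than 1.0 kcal/mol; structures are not part of the comparison: reactants and products are those of B3LYP-D3(BJ)/def2-SVP, and so are the harmonic frequencies; right-hand side less left-hand side, taken between the separate, relaxed molecules of the two sides: that is either member's reaction energy; the reaction energies compared come from the single level B3LYP-D3(BJ)/def2-SVP, for the gas phase; zero-point correction means adding, for each molecule, the energy that its harmonic vibrations keep at absolute zero. Taken in electronic energy, the reaction energy is -115.6 kcal/mol in the dimethoxymethyl member's case and -112.3 kcal/mol in the 2-fluorophenyl member's; the difference comes to 3.3 kcal/mol, and the lower value belongs to the dimethoxymethyl member. The reaction energies in the zero-point-corrected energy are -110.2 kcal/mol (the dimethoxymethyl member) and -107.1 kcal/mol (the 2-fluorophenyl member); the two differ by 3.1 kcal/mol, with the dimethoxymethyl member the lower. The 2-fluorophenyl member's reaction energy less the dimethoxymethyl member's equals the energy of an exchange on paper, in which the 2-fluorophenyl member's reaction runs forwards and the dimethoxymethyl member's backwards. Between electronic energy and the zero-point-corrected energy the shifts in reaction energy are +5.4 kcal/mol for the dimethoxymethyl member, +5.2 kcal/mol for the 2-fluorophenyl member: the difference goes from +3.3 kcal/mol to +3.1 kcal/mol, a change of 0.2 kcal/mol. In this class, where 190 pairs of 199 reactions are counted, the median sizes are 5.9 kcal/mol for the shift of a reaction energy and 0.1 kcal/mol for the change of a difference; in eight pairs out of ten the change stays at 0.4 kcal/mol or less; 136 pairs can be ranked in electronic energy, and in the zero-point-corrected energy the ranking is unchanged in 135, reversed in none and lost, as too close, in 1; this pair is one of the pairs counted for the class. On a further pair from this class, the difference in electronic energy serves as the estimate in the zero-point-corrected energy, to within 0.4 kcal/mol eight times out of ten; the ranking is kept in 135 of 136 ranked pairs; single reaction energies are shifted at least twice as much, 5.9 kcal/mol against 0.1 kcal/mol in the median; what is measured is the change of the kind of energy, not the error of the harmonic treatment. Held against that rule, this pair's difference changes by 0.2 kcal/mol, within the rule's 0.4 kcal/mol; the ranking is the same both times: the dimethoxymethyl member lies lower in electronic energy and in the zero-point-corrected energy.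

How often such an estimate holds was counted on some computed cases of the class; for further cases it may hold less often.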